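`[CH:7]#[N+:9][CH2-:3].COC(OC)[CH:2]=[C:5](C)C>>COC(OC)[C@@H:2]1[CH2:3][N:9]=[CH:7][C:5]1(C)C`

`[CH:7]#[N+:9][CH2-:3].CN(C)C(=O)[CH:2]=[C:5](C)C>>CN(C)C(=O)[C@@H:2]1[CH2:3][N:9]=[CH:7][C:5]1(C)C`

Each of the two reactions drawn here, read from left to right, is a 1,3-dipolar cycloaddition of a nitrile ylide to an alkene.

The single change between the two structures lies on C2 of the alkene. The dimethoxymethyl member has a dimethoxymethyl group there, a carbon bearing two methoxy groups and one hydrogen; the dimethylcarbamoyl member has a dimethylcarbamoyl group, a carbonyl carbon bonded to a dimethylamino nitrogen. C2 is a reacting atom that gains a bond, and the changed group stands directly on it. Everything else is common to both members. The nitrile ylide has C7, bearing one hydrogen, triply bonded to the positively charged N9, and N9 is bonded to the negatively charged methylene carbon C3. In the alkene, C5 bears two methyl groups and C2 bears one hydrogen beside the changed group. Two bonds form: C7-C5 joins the ylide's hydrogen-bearing end to the dimethyl-substituted alkene carbon, and C3-C2 joins its methylene end to the other alkene carbon. The C5-C2 double bond drops to a single bond, and no bond breaks as drawn. Each product is a five-membered ring of one nitrogen and four carbons, a cyclic imine. Its ring runs C2, C3, N9, C7, C5, with the double bond between N9 and C7.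

A barrier means, for both members, the height above the separated molecules; the kind of energy and the level stay the same throughout: electronic energy, at B3LYP-D3(BJ)/def2-SVP; no structure is optimised anew in the solvent model: the geometries are the gas-phase ones; at 1.0 kcal/mol or less a gap counts as too close to call.

The barriers in the gas phase are 5.2 kcal/mol for the dimethoxymethyl member and 2.6 kcal/mol for the dimethylcarbamoyl member; the dimethylcarbamoyl member's is the lower by 2.6 kcal/mol.

In a conductor-like polarizable continuum model of acetonitrile the barrier is 7.2 kcal/mol for the dimethoxymethyl member and 5.0 kcal/mol for the dimethylcarbamoyl member: the dimethylcarbamoyl member has the lower barrier, by 2.2 kcal/mol.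

From the gas phase to the conductor-like model of acetonitrile the dimethoxymethyl member's barrier moves by +2.0 kcal/mol and the dimethylcarbamoyl member's by +2.4 kcal/mol; taken as the dimethylcarbamoyl member's barrier less the dimethoxymethyl member's, the gap is -2.6 kcal/mol in the gas phase and -2.2 kcal/mol in the conductor-like model of acetonitrile, a move of 0.4 kcal/mol.

Over 128 counted pairs, made of 130 reactions of this class, barriers move by 2.0 kcal/mol in the median, gaps by 0.5 kcal/mol, each taken without its sign; in eight of ten pairs the gap moves by 1.0 kcal/mol at most; 94 of the pairs have a gap that is called in the gas phase: in the conductor-like model of acetonitrile the order is kept in 87 of these, turned round in none and too close to call in 7; this pair is among those counted.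

When a further pair of the class is taken up, the estimate of the gap in the conductor-like model of acetonitrile is the gap in the gas phase, to within 1.0 kcal/mol in eight cases of ten; the barriers themselves move at least twice as far: 2.0 kcal/mol in the median against 0.5 kcal/mol; none of these numbers says how accurate the continuum model is.

This pair's own move of the gap, 0.4 kcal/mol, lies within the 1.0 kcal/mol that covers eight cases of ten; the pair's order holds: the dimethylcarbamoyl member has the lower barrier in the gas phase and in the conductor-like model of acetonitrile.

How often such an estimate holds was counted on some computed cases of the class; for further cases it may hold less often.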